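Where on its path does the saddle point of this step lie, and where does the step stand among its like?

At the reactant end of the path no bond has yet started to change, and the molecule is the six-membered ring `N#CCC1=C[C@H](c2ccccc2)OC(=O)C1`, with one oxygen and five carbons in the ring. The step as drawn runs `N#CC[C:1]1=[CH:4][C@H:8](c2ccccc2)[O:9][C:5](=O)[CH2:6]1>>N#CC[C:1](/[CH:4]=[CH:8]\c1ccccc1)=[CH2:6].O=[C:5]=[O:9]`. As drawn, from left to right, this step is a retro-hetero-Diels-Alder loss of carbon dioxide from a 3,6-dihydro-2-pyranone to a diene.

Going round the ring, C1 is joined by a double bond to C4, C4 by a single bond to C8, C8 to the ring oxygen O9, O9 to the carbonyl carbon C5, C5 to the methylene carbon C6, and C6 back to C1. C1 carries the cyanomethyl group, whose methylene stands between C1 and the cyano group. C4 carries one hydrogen. C8 carries one hydrogen and the phenyl group, and it is the one stereocentre of the reactant as drawn. O9 carries nothing beyond its two ring bonds. C5 carries the carbonyl oxygen, and O9, C5 and that oxygen make up the ester group. C6 carries two hydrogens. The phenyl group therefore sits directly on an atom of a breaking bond, while the cyanomethyl group sits on C1, which is next to C6 and C4.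

Two bonds of the ring break: C6-C5 is lost and C8-O9 is lost. That cuts the ring into two fragments. One holds C5, O9 and the carbonyl oxygen, and the other holds the chain C6, C1, C4, C8 with its substituents. No bond forms between atoms that were apart in the reactant, and every other change falls on a bond already there. In the small fragment O9-C5 rises to a double bond, and C5 ends with two double bonds to oxygen in `O=C=O`. In the chain, C6-C1 rises to a double bond, C4-C8 rises to a double bond, and C1-C4 drops to a single bond. The other product is the diene `[CH2:6]=[C:1](/[CH:4]=[CH:8]\c1ccccc1)CC#N`. In it C6 is a methylene end, C1 still carries the cyanomethyl group, C4 and C8 carry one hydrogen each, and the phenyl group stands on C8 at the other end of the chain. The stereocentre at C8 is gone, and the C4-C8 bond is drawn with C1 and the phenyl group on the same side. No hydrogen moves, and the bonds inside the cyanomethyl and phenyl groups stay as drawn.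

How far a bond has come means the share that it has made of its change in Wiberg bond order between the path's two ends; energies are electronic, at B3LYP-D3(BJ)/def2-SVP, in the gas phase, counted from the minimum at the reactant end of the path. 37.6 kcal/mol up to the saddle point, -0.3 kcal/mol from end to end of the path. The saddle point has C6-C5 at 1.78 Å (bond order 0.61) and C8-O9 at 2.31 Å (bond order 0.20). 57%: so far, on the mean, the two breaking bonds have come at the saddle point; over 409 steps of the class, computed alike, the median is 53%, and the middle eight tenths run from 50% to 56%: this step lies at the upper edge of that span, within a point of its end. Halved at the median of their reaction energies, -0.4 kcal/mol, these steps show a median of 53% at the saddle points of the half with the lower reaction energies and of 54% in the other half: within a point of each other: in this class the two halves do not part; this step is of the half with the higher reaction energies. Three classes computed alike, in the order of their median reaction energies, each with that median and with the median of how far the bonds have come at its saddle points: 196 steps of the kind a retro-Diels-Alder loss of dinitrogen from the bicyclic adduct of an azine and an alkene: -35.2 kcal/mol, 39%; 43 steps of the kind a retro-Diels-Alder loss of an alkene from a bicyclooctadiene to an arene: -10.3 kcal/mol, 50%; this step's own class, 409 steps: -0.4 kcal/mol, 53%. Over the steps of this step's class the bond in C6-C5's place is the further along at the saddle point in 0 of every 100, the one in C8-O9's place in 100; in 0 the two are level or no call can be made; in this step C8-O9 is the further along. In this step's class the bonds have come within 3 points of the class's median in eight of ten or more of the steps: so much to allow for on a next step of the class. On the same geometries the more reliable ωB97M-V/def2-TZVP gives this step a barrier of 45.4 kcal/mol.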